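`C=CC[N+:1](=[CH2:3])[O-:9].CC[C:2]#[CH:5]>>C=CC[N:1]1[CH2:3][CH:5]=[C:2](CC)[O:9]1`

`C=CC[N+:1](=[CH2:3])[O-:9].C[C:2]#[CH:5]>>C=CC[N:1]1[CH2:3][CH:5]=[C:2](C)[O:9]1`

The pair shown is made of two reactions of a single class: from left to right as drawn, a 1,3-dipolar cycloaddition of a nitrone to an alkyne each time.

One group separates the two reactions: the ethyl member has an ethyl group on C2 where the methyl member has a methyl group. On the left-hand side of each reaction stand two separate molecules. One is a nitrone, identical in both members, with an allyl group on N1, a double bond from N1 to the methylene carbon C3, and O9 attached to N1; N1 carries the formal positive charge and O9 the formal negative one. The other is a terminal alkyne, with C2 triple-bonded to C5 and a hydrogen on C5. On the right-hand side of each stands a single uncharged molecule, a five-membered ring running N1, C3, C5, C2, O9 and back to N1. Two bonds are new there: C3-C5 forms and O9-C2 forms. C3-N1 drops to a single bond, and C5-C2 drops to a double bond. No pair of bonded atoms on the left-hand side ends up unbonded. The changed group stands directly on an atom whose bonds change: on the left-hand side C2 is the alkyne carbon bearing no hydrogen, and on the right-hand side it is the ring carbon that holds O9.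

The reaction energies compared are electronic ones, from the single level B3LYP-D3(BJ)/def2-SVP; structures are not part of the comparison: reactants and products are the gas-phase ones in both media; for both members the reaction energy is taken between the separate, relaxed molecules of the two sides, right-hand side less left-hand side; lower means further towards the negative; at 1.0 kcal/mol or less apart, two reaction energies are too close to call.

For the reaction energy in the gas phase the calculation returns -52.5 kcal/mol for the ethyl member and -51.6 kcal/mol for the methyl member, 0.9 kcal/mol from each other: no lower member is named.

Taken in a conductor-like polarizable continuum model of acetonitrile, the reaction energy is -47.2 kcal/mol in the ethyl member's case and -46.1 kcal/mol in the methyl member's: the ethyl member is lower in reaction energy by 1.1 kcal/mol.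

The methyl member's reaction energy less the ethyl member's equals the energy of an exchange on paper, in which the methyl member's reaction runs forwards and the ethyl member's backwards.

Between the gas phase and the conductor-like model of acetonitrile the shifts in reaction energy are +5.3 kcal/mol for the ethyl member, +5.5 kcal/mol for the methyl member; the difference reads +0.9 kcal/mol in the gas phase and +1.1 kcal/mol in the conductor-like model of acetonitrile and so changes by 0.2 kcal/mol.

The count for this class covers 301 pairs built from 307 reactions: the median sizes are 5.4 kcal/mol for the shift of a reaction energy and 0.4 kcal/mol for the change of a difference; in eight pairs out of ten the change stays at 1.0 kcal/mol or less; ranking is possible in the gas phase for 193 pairs: in the conductor-like model of acetonitrile the ranking comes out the same in 174, opposite in none, too close to call in 19; this pair was itself counted.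

On a further pair from this class, carry the difference in the gas phase over unchanged; eight times out of ten the difference in the conductor-like model of acetonitrile lies within 1.0 kcal/mol of that; the lower member stays the lower in 174 of 193 pairs that can be ranked; for a single reaction energy the median shift is 5.4 kcal/mol, two times the difference's 0.4 kcal/mol or more; whether the continuum model is right in itself, these counts do not say.

This pair: a change of 0.2 kcal/mol in the difference, within the 1.0 kcal/mol that covers eight pairs in ten; no ranking can be given in the gas phase; in the conductor-like model of acetonitrile the ethyl member is the lower.

How often such an estimate holds was counted on some computed cases of the class; for further cases it may hold less often.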